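In `CCC[C:6]#[N+:1][S-:5]`, a propyl chain sits on C6, N1 stands between C6 and S5 with a formal positive charge, and S5 carries a formal negative charge and no further group. In `[CH2:7]=[C:4](C)CC#N`, C4 bears a methyl group and a cyanomethyl group, while C7 is a bare methylene end.

Which bonds change? The step as drawn is `CCC[C:6]#[N+:1][S-:5].C[C:4](CC#N)=[CH2:7]>>CCC[C:6]1=[N:1][S:5][CH2:7][C@@:4]1(C)CC#N`. The step drawn here, read from left to right, is a 1,3-dipolar cycloaddition of a nitrile sulfide to an alkene. C6-C4 forms, S5-C7 forms, and C4-C7 drops to a single bond. C6-N1, drawn triple on the left, is drawn double on the right. The product is drawn with a five-membered ring.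

What should the step release? The forecaster judged the dipole a high-energy species. It reasoned that trading the pi bonds for two sigma bonds should release a great deal of energy, and that the new ring should cost little in return.

How high should the climb be? The forecaster argued that the frontier orbitals of the dipole should lie close in energy to those of the alkene. It reasoned that the cyano group was insulated by a methylene and that the methyl group was a mild donor. It concluded that the alkene should offer little polar acceleration. It expected C6 with its propyl chain to have a harder approach to the substituted C4, and it expected the propyl and cyanomethyl groups to twist apart at some cost.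

Now the energies. What follows is electronic energy at ωB97M-V/def2-TZVP on geometries from B3LYP-D3(BJ)/def2-SVP in the gas phase wherever nothing else is named, with each barrier counted from the separated molecules. The calculation finds a 12.6 kcal/mol barrier in electronic energy above the separated molecules at ωB97M-V/def2-TZVP//B3LYP-D3(BJ)/def2-SVP in the gas phase. The blind forecast of 13.0 kcal/mol for the barrier in electronic energy above the separated molecules at ωB97M-V/def2-TZVP//B3LYP-D3(BJ)/def2-SVP in the gas phase came out 0.4 kcal/mol too high, which counts as a hit.

From where else can the climb be counted? The two partners also form a complex, and that minimum is a starting point of its own. The same saddle point carries a 20.0 kcal/mol barrier in electronic energy above the complex of the two partners at ωB97M-V/def2-TZVP//B3LYP-D3(BJ)/def2-SVP in the gas phase. Counted from the complex of the two partners the barrier in electronic energy at B3LYP-D3(BJ)/def2-SVP in the gas phase is 9.3 kcal/mol higher than counted from the separated molecules. Keep basis-set superposition in mind: with a double-zeta basis, partners that sit close use each other's basis functions, so the complex and the saddle point both come out a few kcal/mol too low relative to the separated molecules.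

What happens when the geometries stay and the method changes? The barrier in electronic energy above the separated molecules in the gas phase, always with the saddle point and the minima on both sides as optimised at B3LYP-D3(BJ)/def2-SVP, comes to 6.9 kcal/mol at B3LYP-D3(BJ)/def2-SVP, 10.2 kcal/mol at B3LYP-D3(BJ)/def2-TZVP, 14.3 kcal/mol at M06-2X/def2-TZVP, 11.3 kcal/mol at ωB97X-D/def2-SVP and 12.6 kcal/mol at ωB97M-V/def2-TZVP.

How large is each shift? The first comparison concerns the basis: in electronic energy in the gas phase, the change from B3LYP-D3(BJ)/def2-SVP to B3LYP-D3(BJ)/def2-TZVP//B3LYP-D3(BJ)/def2-SVP raises the barrier, counted from the separated molecules, by 3.3 kcal/mol. The second comparison brings in another functional: in electronic energy in the gas phase, the change from B3LYP-D3(BJ)/def2-SVP to ωB97X-D/def2-SVP//B3LYP-D3(BJ)/def2-SVP raises the barrier, counted from the separated molecules, by 4.4 kcal/mol. The third comparison closes the series: in electronic energy in the gas phase, the change from B3LYP-D3(BJ)/def2-SVP to M06-2X/def2-TZVP//B3LYP-D3(BJ)/def2-SVP raises the barrier, counted from the separated molecules, by 7.4 kcal/mol.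

Where does the step lead? The path ends with a -40.9 kcal/mol reaction energy in electronic energy between the minima at the two ends of the path at ωB97M-V/def2-TZVP//B3LYP-D3(BJ)/def2-SVP in the gas phase. The geometry's own method gives a -32.2 kcal/mol reaction energy in electronic energy between the minima at the two ends of the path at B3LYP-D3(BJ)/def2-SVP in the gas phase. The separated sides show a -49.3 kcal/mol reaction energy in electronic energy between the separate, relaxed molecules of the two sides at ωB97M-V/def2-TZVP//B3LYP-D3(BJ)/def2-SVP in the gas phase. The blind forecast of -47.0 kcal/mol for the reaction energy in electronic energy between the separate, relaxed molecules of the two sides at ωB97M-V/def2-TZVP//B3LYP-D3(BJ)/def2-SVP in the gas phase came out 2.3 kcal/mol too high.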